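`COC(OC)[C@@H:4]1[CH2:7][C@@H:11]2[CH:5]=[CH:6][C@H:10]1[CH:3]=[CH:1]2`

A dimethyl acetal group, one carbon with two methoxy groups and one hydrogen, sits on C4 in the reaction as drawn, `COC(OC)[C@@H:4]1[CH2:7][C@@H:11]2[CH:5]=[CH:6][C@H:10]1[CH:3]=[CH:1]2>>COC(OC)[CH:4]=[CH2:7].[cH:11]1[cH:5][cH:6][cH:10][cH:3][cH:1]1`. C7, the neighbour of C4, is a methylene carbon, and each of the other reacting atoms carries one hydrogen.

The step drawn here, read from left to right, is a retro-Diels-Alder loss of an alkene from a bicyclooctadiene to an arene.

How is the reactant built? C10 and C11 are its two bridgeheads, and three bridges of two carbons each join them. The first bridge is C4 and C7, with a single bond between them. The second is C5 and C6, and the third is C3 and C1, each with a double bond. C10 is bonded to C4, C6 and C3; C11 is bonded to C7, C5 and C1. Each pair of bridges closes a six-membered ring with C10 and C11.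

Which bonds are lost? Two bonds break: C11-C7 and C10-C4. Each joins a bridgehead to the saturated bridge. No new connection between atoms appears, and every other change is one of bond order.

What becomes of the saturated bridge? C4-C7 rises to a double bond. The pair leaves as the alkene `[CH2:7]=[CH:4]C(OC)OC`, with the acetal group still on C4 and C7 now a methylene end.

What becomes of the other six carbons? C11-C5, C11-C1, C6-C10 and C10-C3, single as drawn, gain double-bond character. C5-C6 and C3-C1, double as drawn, become ring bonds of `c1ccccc1`, the new benzene ring, with one hydrogen on each carbon.

Gas phase, electronic energies, barriers from the reactant at its lowest located minimum; the geometries come from B3LYP-D3(BJ)/def2-SVP.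

This step's barrier reads 28.5 kcal/mol at B3LYP-D3(BJ)/def2-SVP and 35.4 kcal/mol at ωB97M-V/def2-TZVP, a move by +6.9 kcal/mol. The 112 steps of its class computed alike show +6.6 kcal/mol in the median for that change, eight of ten between +5.8 kcal/mol and +7.9 kcal/mol: this step lies inside that span. Add the class's median to a barrier at B3LYP-D3(BJ)/def2-SVP: in eight of ten or more of these steps the sum lay within 1.3 kcal/mol of the barrier at ωB97M-V/def2-TZVP; on a next step of the class allow for as much. For this step too the sum came within the allowance: 35.1 kcal/mol, 0.3 kcal/mol from its barrier at ωB97M-V/def2-TZVP; taken as it is, the barrier at B3LYP-D3(BJ)/def2-SVP misses that at ωB97M-V/def2-TZVP by 6.9 kcal/mol; this step is one of the 112 steps counted.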